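The question set: follow this step from the reactant end to the product end of its path, and state how high its transition state stands and where on the path it lies.

At the reactant end of the path the structures are those on the left of `O=C1CC[N+:1](=[CH2:7])[N-:5]1.CCO[C:8](C)=[CH2:3]>>CCO[C@@:8]1(C)[CH2:7][N:1]2CCC(=O)[N:5]2[CH2:3]1`. One partner is a five-membered ring made of two adjacent nitrogens, a carbonyl group and two methylene groups. N1 carries the positive formal charge and a double bond to the methylene carbon C7. N5 carries the negative formal charge and is bonded to N1 and to the carbonyl carbon. In the other partner, C8 carries an ethoxy group, a methyl group and a double bond to the methylene carbon C3.

Reading across the arrow, C7 bonds to C8 and N5 bonds to C3. C7-C8 forms and N5-C3 forms, so two bonds form. C7-N1 drops to a single bond, and C8-C3 drops to a single bond. N1 is bonded to N5 on both sides of the arrow, and the formal charges on N1 and N5 are gone on the right. C7 ends as a ring methylene between N1 and C8, and C3 as a ring methylene between N5 and C8. The ethoxy and methyl groups stay on C8, which is a stereocentre in the drawn product. That product holds two five-membered rings sharing the nitrogen-nitrogen bond.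

The step drawn here, read from left to right, is a 1,3-dipolar cycloaddition of an azomethine imine to an alkene. Its transition state has the endo shape, with the methyl group on C8 as the reference group. The path runs in one stage.

For the numbers that come next, unless something else is named, an energy here is an electronic energy at B3LYP-D3(BJ)/def2-SVP in the gas phase and a barrier is counted from the complex of the two partners. Throughout, by bond order is meant the Wiberg bond order in the IAO basis.

What distances separate C7 from C8 and N5 from C3 on the way up the path? In the calculation, 25% of the way along the stretch of the path in which the bonds change, the electronic energy at B3LYP-D3(BJ)/def2-SVP in the gas phase lies 17.1 kcal/mol above the complex of the two partners; C7-C8 measures 2.38 Å (bond order 0.17), N5-C3 measures 2.36 Å (0.15).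

Where does the transition state lie? On the computed path, 46% of the stretch of the path in which the bonds change lies before the transition state.

How high does it stand? The optimised transition state has a 22.1 kcal/mol barrier at B3LYP-D3(BJ)/def2-SVP in the gas phase, in electronic energy, above the complex of the two partners. Beside it stands a 25.3 kcal/mol barrier at ωB97M-V/def2-TZVP//B3LYP-D3(BJ)/def2-SVP in the gas phase, in electronic energy, above the complex of the two partners.

How far have the bond changes come there? Judged by how far the bond changes have come at the transition state, 41% on average (under 40% early, over 60% late), the transition state is central; the per cent of the stretch says where it lies on the way, which is another measure.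

Beyond the transition state, what do C7-C8 and N5-C3 measure? The calculation finds that 97% of the way along the stretch of the path in which the bonds change, the electronic energy at B3LYP-D3(BJ)/def2-SVP in the gas phase lies 9.3 kcal/mol below the complex of the two partners; C7-C8 measures 1.61 Å (bond order 0.92), N5-C3 measures 1.61 Å (0.90).

From the point at 97% of that stretch the energy has 18.5 kcal/mol yet to fall to the minimum at the product end of the path. The step has a reaction energy of -27.8 kcal/mol at B3LYP-D3(BJ)/def2-SVP in the gas phase, in electronic energy, between the minima at the two ends of the path.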